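The ring in which the bonds change has five atoms, and the reaction of the 4-fluorophenyl member carries their labels: `C[N:9]=[N+:2]=[N-:3].C[C:1]#[C:4]c1ccc(F)cc1>>C[n:9]1[n:2][n:3][c:4](-c2ccc(F)cc2)[c:1]1C`. Three of these atoms, N9, N2 and N3, make up the nitrogen chain of `C[N:9]=[N+:2]=[N-:3]`. The other two, C1 and C4, are the ends of the triple bond in `C[C:1]#[C:4]c1ccc(F)cc1`. Two bonds form, N9-C1 and N3-C4, and as drawn none breaks. The product `C[c:1]1[c:4](-c2ccc(F)cc2)[n:3][n:2][n:9]1C` keeps every atom of both partners. Walking round its ring from N9, one passes N2, N3, C4 and C1, and then returns to N9. N9 bears a methyl group, C1 bears a methyl group, and C4 bears the aryl group of this member.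

All six members share that drawing. The nitrogen partner is the same throughout, and the methyl group on C1 is the same throughout. The one place that varies is the group on C4. N3-C4 therefore closes at the carbon that bears the varied group, whereas N9-C1 closes at the carbon that bears the methyl group.

Read from the structures alone, the six groups fall into four sets. Call the ring carbon bonded to C4 the attachment carbon. In the first set, the 4-fluorophenyl and 4-chlorophenyl members, a halogen stands on the ring carbon opposite the attachment carbon, as in `C[C:1]#[C:4]c1ccc(Cl)cc1`. In the second set the substituents stand two ring positions from the attachment carbon: the 3,5-difluorophenyl member `C[C:1]#[C:4]c1cc(F)cc(F)c1` has a fluorine on each side of the ring, and the 3-cyanophenyl member `C[C:1]#[C:4]c1cccc(C#N)c1` has a cyano group on one side. The third set is the 2-chlorophenyl member `C[C:1]#[C:4]c1ccccc1Cl`, whose chlorine stands on the ring carbon directly next to the attachment carbon. It is the one member with a substituent in that place. The fourth set is the oxazol-2-yl member `C[C:1]#[C:4]c1ncco1`, the one group in the series that is no phenyl ring. Here C4 is bonded to a ring carbon that lies between a ring nitrogen and a ring oxygen.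

Three questions are open. How high is the barrier for each group? Does some other quantity change from member to member along with it? And what does the transition state look like for each group?

The barriers come first. Energies are given in electronic energy at ωB97M-V/def2-TZVP//B3LYP-D3(BJ)/def2-SVP in the gas phase, unless something else is named, and a barrier is counted from the complex of the two partners. Take the two members with a halogen opposite the attachment carbon: the barrier in electronic energy above the complex of the two partners at ωB97M-V/def2-TZVP//B3LYP-D3(BJ)/def2-SVP in the gas phase for the 4-fluorophenyl member, 26.7 kcal/mol, and that for the 4-chlorophenyl member, 26.6 kcal/mol, are about the same. Next come the cyano group and the chlorine beside the attachment carbon, a pair drawn from two different sets, and for these the barrier in electronic energy above the complex of the two partners at ωB97M-V/def2-TZVP//B3LYP-D3(BJ)/def2-SVP in the gas phase for the 3-cyanophenyl member, 25.7 kcal/mol, and that for the 2-chlorophenyl member, 26.3 kcal/mol, are about the same. The pair still open holds the two fluorines and the ring with nitrogen and oxygen, and here the barrier in electronic energy above the complex of the two partners at ωB97M-V/def2-TZVP//B3LYP-D3(BJ)/def2-SVP in the gas phase for the oxazol-2-yl member, 24.7 kcal/mol, is lower than that for the 3,5-difluorophenyl member, 26.0 kcal/mol. The whole spread comes to a range of 2.0 kcal/mol between the lowest and the highest value of the barrier in electronic energy above the complex of the two partners at ωB97M-V/def2-TZVP//B3LYP-D3(BJ)/def2-SVP in the gas phase in the series. Beside it stands a range of 2.1 kcal/mol between the lowest and the highest value of the barrier in electronic energy above the complex of the two partners at B3LYP-D3(BJ)/def2-SVP in the gas phase in the series. These are six computed paths, and each comparison in this discussion speaks for these members alone.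

Which other quantity changes from member to member? One at a time, then, beginning with the reaction energy, which compares the two ends of the path. In rising order of the reaction energy in electronic energy between the minima at the two ends of the path at ωB97M-V/def2-TZVP//B3LYP-D3(BJ)/def2-SVP in the gas phase: the oxazol-2-yl member, -73.8 kcal/mol; the 3,5-difluorophenyl member, -70.1 kcal/mol, and the 3-cyanophenyl member, -69.9 kcal/mol, and the 4-chlorophenyl member, -69.5 kcal/mol, and the 2-chlorophenyl member, -69.3 kcal/mol, and the 4-fluorophenyl member, -69.3 kcal/mol, about the same.

The next quantity belongs to the transition state itself. Each member closes its ring of five atoms through the same two contacts, and the optimised structures give the distance of each. Take N9-C1, the contact at the carbon with the methyl group. In rising order of the length of N9-C1 at the transition state: the 2-chlorophenyl member, 2.14 Å; the 3-cyanophenyl member, 2.19 Å, and the 3,5-difluorophenyl member, 2.20 Å, and the oxazol-2-yl member, 2.20 Å, and the 4-chlorophenyl member, 2.21 Å, and the 4-fluorophenyl member, 2.21 Å, about the same. The other contact, N3-C4, lies at the carbon that bears the varied group, and a reader will want both contacts of a member side by side. For the member with the chlorine beside the attachment carbon, N3-C4 at the transition state of the 2-chlorophenyl member, 2.24 Å, is longer than N9-C1, 2.14 Å. Turning to a member with its halogen opposite the attachment carbon, N9-C1 at the transition state of the 4-fluorophenyl member, 2.21 Å, and N3-C4, 2.21 Å, are about the same. The oxazol-2-yl member has lengths of 2.20 Å for N9-C1 and 2.23 Å for N3-C4 at the transition state of the oxazol-2-yl member.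

Distances are one description of the two contacts, and bond orders are another. Bond orders are Wiberg bond orders in the IAO basis, at B3LYP-D3(BJ)/def2-SVP. How far have the new bonds come at the saddle point? On average the two forming bonds stand at 21% of their change in bond order at the transition state of the 4-fluorophenyl member. On average the two forming bonds stand at 22% of their change in bond order at the transition state of the 2-chlorophenyl member. Over the series as a whole, the transition state is early in all six members.

How evenly do the two new bonds change? The synchronicity puts that question to every member at once. In rising order of the synchronicity at the transition state: the 2-chlorophenyl member, 0.92; the 4-fluorophenyl member, 0.98, and the 4-chlorophenyl member, 0.99, and the oxazol-2-yl member, 0.99, and the 3,5-difluorophenyl member, 1.00, and the 3-cyanophenyl member, 1.00, about the same. Which of the two new bonds has come further in a given member? Back at the chlorine beside the attachment carbon, at the transition state of the 2-chlorophenyl member, N9-C1 and N3-C4 are about equally far along. For the group with the ring nitrogen and the ring oxygen, N9-C1 and N3-C4 are about equally far along at the transition state of the oxazol-2-yl member.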